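`O=c1o[cH:2][cH:5][cH:4][cH:3]1.COC(=O)[C:6](OC(C)=O)=[CH2:1]`

Start with what sits on the reacting carbons. In the pyrone ring, C2 is bonded to the ring oxygen and C3 to the ring carbonyl carbon, with C5 and C4 lying between them. On the alkene, C6 carries both the methyl ester and the acetoxy group, while C1 is a bare methylene end. The step as drawn is `O=c1o[cH:2][cH:5][cH:4][cH:3]1.COC(=O)[C:6](OC(C)=O)=[CH2:1]>>COC(=O)[C@@:6]1(OC(C)=O)[C@@H:2]2OC(=O)[C@@H:3]([CH:4]=[CH:5]2)[CH2:1]1`.

As drawn, from left to right, this step is a Diels-Alder reaction of a 2-pyrone with an alkene.

Two new bonds form, C3-C1 and C2-C6. The drawn structures show C4-C5 rising to a double bond, while C3-C4, C5-C2 and C1-C6 each drop to a single bond. In the drawn product the lactone unit still links C2 and C3, and the ester and the acetoxy group stay on C6.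

The forecaster reasoned that the pyrone would be unreactive and would give up ring stabilisation. It expected the ester and the acetoxy group on C6 to mute the electronic push. The forecaster judged the barrier from those points. The forecaster reasoned that C1 would be the more reactive carbon of the alkene. It expected C3-C1 to form ahead of C2-C6. The forecaster pictured a single saddle with no hidden intermediate, so it expected the path to run in one stage. The forecaster judged that the transition state would be central.

Now to the calculation. Energies are given in electronic energy at B3LYP-D3(BJ)/def2-SVP in the gas phase, unless something else is named, and a barrier is counted from the complex of the two partners. Throughout, by bond order is meant the Wiberg bond order in the IAO basis.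

Where does the transition state lie? The transition state comes at 49% of the stretch of the path in which the bonds change. At that saddle, the bonds to watch are C3-C1 and C2-C6, and at 49% of the stretch of the path in which the bonds change the electronic energy at B3LYP-D3(BJ)/def2-SVP in the gas phase is 21.7 kcal/mol above the complex of the two partners, with C3-C1 at 2.10 Å (bond order 0.45), C2-C6 at 2.27 Å (0.32). For its position on the path, the blind forecast that the transition state would be central holds: judged by how far the bond changes have come, the transition state is central.

The calculation gives a 21.7 kcal/mol barrier in electronic energy above the complex of the two partners at B3LYP-D3(BJ)/def2-SVP in the gas phase. Beside it stands a 24.1 kcal/mol barrier in electronic energy above the complex of the two partners at ωB97M-V/def2-TZVP//B3LYP-D3(BJ)/def2-SVP in the gas phase. On the height of that climb, the blind forecast of 25.0 kcal/mol for the barrier in electronic energy above the complex of the two partners at B3LYP-D3(BJ)/def2-SVP in the gas phase lies 3.3 kcal/mol over the calculated value.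

Now take each new bond in turn. For the bond to the methylene end, C3-C1 reaches half of its change at 51% of the stretch of the path in which the bonds change. At the carbon bearing the ester, C2-C6 reaches half of its change at 60% of that stretch. The blind forecast that C3-C1 would change before C2-C6 along the path has the numbers leaning in its favour: they put C3-C1 ahead, though not by enough on every measure for a firm call. The forecast that the path would run in one stage holds: along the path the bonds change in one stage.

Staying with the atoms C3 and C1, and C2 and C6, at 74% of the stretch of the path in which the bonds change the electronic energy at B3LYP-D3(BJ)/def2-SVP in the gas phase is 11.5 kcal/mol above the complex of the two partners, with C3-C1 at 1.82 Å (bond order 0.79), C2-C6 at 2.03 Å (0.63). At 74% of that stretch the path is not yet at its end: the energy there lies 29.2 kcal/mol above the minimum at the product end of the path. The calculation gives a -17.7 kcal/mol reaction energy in electronic energy between the minima at the two ends of the path at B3LYP-D3(BJ)/def2-SVP in the gas phase. On the same geometries the more reliable ωB97M-V/def2-TZVP gives this step a reaction energy of -25.0 kcal/mol.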